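`O=c1o[cH:1][cH:2][cH:3][cH:5]1.O=[N+]([O-])[CH:4]=[CH2:8]`

How far apart do the barriers of this ring-forming addition lie when the group on C4 is a nitro group and when it is a cyclopropyl ring?

Let us begin with the drawing, because everything we can say in advance is there: `O=c1o[cH:1][cH:2][cH:3][cH:5]1.O=[N+]([O-])[CH:4]=[CH2:8]>>O=C1O[C@H:1]2[CH:2]=[CH:3][C@@H:5]1[C@H:4]([N+](=O)[O-])[CH2:8]2`. In the other member, the alkene partner is `C1CC1[CH:4]=[CH2:8]`, while the ring partner `O=c1o[cH:1][cH:2][cH:3][cH:5]1` stays the same. Now look at the ring partner. C1 is joined to the ring oxygen, and C5 is joined to the carbonyl carbon. In the alkene, C4 carries the group that varies and C8 is a plain methylene end. Two bonds form, C5-C4 and C1-C8. The varied group therefore sits directly on C4, an atom that gains a bond, and it stands next to C8, the other alkene carbon. The drawing also shows C4-C8, C1-C2 and C3-C5 dropping to single bonds, while C3-C2 rises to a double bond.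

What could someone predict from these structures alone? The forecaster pictured the ring partner as a donor and the alkene as an acceptor. It reasoned that the nitro group would pull the empty orbital of the alkene down in energy. The forecaster expected a small frontier gap for the nitro member and a large stabilisation from charge transfer. The forecaster judged the cyclopropyl alkene to be close to neutral, and it reasoned that this member would get little polar help. The forecaster expected the nitro member to have the lower barrier by a clear margin.

Now for the energies: energies are given in electronic energy at ωB97M-V/def2-TZVP//B3LYP-D3(BJ)/def2-SVP in the gas phase and a barrier is counted from the separated molecules, unless something else is named. The blind forecast that the nitro member would have the lower barrier holds: the barrier in electronic energy above the separated molecules at ωB97M-V/def2-TZVP//B3LYP-D3(BJ)/def2-SVP in the gas phase for the cyclopropyl member, 20.4 kcal/mol, is higher than that for the nitro member, 16.3 kcal/mol. On the size of the gap, the blind forecast of 7.0 kcal/mol for the gap by which the nitro member would lie below the other, both barriers taken in electronic energy above the separated molecules at ωB97M-V/def2-TZVP//B3LYP-D3(BJ)/def2-SVP in the gas phase, came out 2.9 kcal/mol too large. With the nitro group on C4 in place of the cyclopropyl ring, the barrier in electronic energy above the separated molecules at ωB97M-V/def2-TZVP//B3LYP-D3(BJ)/def2-SVP in the gas phase of the nitro member lies 4.1 kcal/mol below that of the cyclopropyl member.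

Next, let us look at each transition state, bond by bond. To read those bonds and atoms, keep in mind that bond orders are Wiberg bond orders in the IAO basis and charges are IAO charges, at B3LYP-D3(BJ)/def2-SVP. C5-C4 is the new bond at the atom that carries the group, and C1-C8 is the new bond at the methylene end. For these two bonds and for the charges on C1, C4 and C8, the two members are about the same in the share of its change in bond order that C5-C4 has made, the share of its change in bond order that C1-C8 has made, the charge on C1, the charge on C4 and the charge on C8, all at the transition state. The transition state is early in both members. That leaves C5, the carbon beside the carbonyl, and here the calculation has C5 with a charge of -0.18 e at the transition state of the nitro member beside C5 with a charge of -0.20 e at the transition state of the cyclopropyl member.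

The step ends at the products `O=C1O[C@H]2C=C[C@@H]1[C@H]([N+](=O)[O-])C2` and `O=C1O[C@@H]2C=C[C@H]1[C@@H](C1CC1)C2`, and for these two, the reaction energy in electronic energy between the separate, relaxed molecules of the two sides at ωB97M-V/def2-TZVP//B3LYP-D3(BJ)/def2-SVP in the gas phase for the nitro member, -32.0 kcal/mol, is lower than that for the cyclopropyl member, -30.7 kcal/mol. For a last look at the two barriers, the barrier in electronic energy above the separated molecules at B3LYP-D3(BJ)/def2-SVP in the gas phase for the cyclopropyl member, 16.4 kcal/mol, is higher than that for the nitro member, 11.4 kcal/mol.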